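What sits on and next to the reacting atoms? The reaction as drawn is `Cl[C:5]([CH:2]=[C:10]=[O:9])=[O:6].C[C:3](c1cccc(Cl)c1)=[O:7]>>C[C@@:3]1(c2cccc(Cl)c2)[O:6][C:5](Cl)=[CH:2][C:10](=[O:9])[O:7]1`. In the first molecule, C5 carries a chlorine, the carbonyl oxygen O6 and C2. C2 carries one hydrogen and is double-bonded to C10, and C10 is double-bonded to O9, so C2, C10 and O9 make up a ketene unit. In the other molecule, C3 is the ketone carbon. It carries a methyl group, a phenyl ring with a chlorine meta to the point of attachment, and the carbonyl oxygen O7.

Which new links appear? The connectivity of the product settles this. O6 is bonded to C3, and O7 is bonded to C10, so O6-C3 and C10-O7 are the two new bonds. No bond is marked as breaking.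

What becomes of the multiple bonds of the two molecules? C3-O7 drops to a single bond. O6-C5 drops to a single bond. C2-C10 drops to a single bond. C5-C2 rises to a double bond. The chlorine stays on C5, the methyl group and the aryl ring stay on C3, and O9 is drawn as a carbonyl oxygen on C10.

What does the product look like? It is a six-membered ring that holds two oxygen atoms. Going round it, the order is C3, O6, C5, C2, C10, O7 and back to C3. C3 now bears four different substituents, and the product is drawn as one enantiomer.

What does it cost to reach this ring from the two molecules?

Each number in a solvent rests on single points at the gas-phase geometries, in electronic energy at B3LYP-D3(BJ)/def2-SVP, and is set against the gas phase; the barrier is counted from the complex of the two partners; up to 0.5 kcal/mol counts as about the same. The calculation finds a barrier of 8.7 kcal/mol in the gas phase.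

For acetonitrile, the conductor-like model raises the barrier by 1.0 kcal/mol; SMD raises it by 0.3 kcal/mol: the second counts as about the same as in the gas phase.

For toluene, the conductor-like model raises the barrier by 0.5 kcal/mol; SMD lowers it by 0.1 kcal/mol: both count as about the same as in the gas phase.

Between the two solvents in the conductor-like model the barrier differs by 0.5 kcal/mol, which counts as about the same.

By charge is meant the IAO charge.

The labelled atoms are C2, C5, C10, O6 and O9 of the ketene molecule and C3 and O7 of the ketone, and at them O6-C3 and C10-O7 form, C5-C2 rises to a double bond, and O6-C5, C2-C10 and C3-O7 each drop to a single bond. The labelled atoms bear 0.13 e more charge, whatever its sign, at the transition state than at the reactant end of the path. Take 100 steps computed alike whose labelled atoms bear over 0.10 e more charge, signs aside, at the transition state: acetonitrile in the conductor-like model lowers the barrier in 62 of them, leaves it about the same in 21 and raises it in 17; this step is among the 17 with the higher barrier; in SMD acetonitrile leaves this step's barrier about the same.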